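Notes to self on a formyl transfer, forecast against calculation. The forecaster saw the two drawn reactants, the drawn product, the list of bonds that change, and the level and medium that were asked for. It saw no energy, no length and no bond order. The whole step is `O=[CH2:7].N/[N:6]=[N:3]/[C-:9]=[NH2+]>>N/[CH:9]=[N:3]/[N:6](N)[CH:7]=O`. For the names, partner A is `N/[N:6]=[N:3]/[C-:9]=[NH2+]`, which bears N3, N6 and C9, and partner B is `[CH2:7]=O`, which bears H7 and C7.

Reading the drawing: N6-C7 forms, C9-H7 forms, and C7-H7 breaks. The hydrogen H7 leaves the carbonyl carbon and ends on C9, which is drawn with a negative formal charge next to a positively charged nitrogen. In the product both formal charges are gone, and C7 keeps its oxygen as a formyl group on N6.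

Now the forecast, in short. The forecaster reasoned that N6 would share in the negative charge drawn on C9 and could attack the carbonyl carbon. It thought that this carbon, with only hydrogens on it, should be easy to reach. The forecaster pictured C7 turning tetrahedral once N6 is attached, and it reasoned that H7 would then be ready to move to C9 as a hydride. The addition part was expected to be cheap. The hydrogen shift was expected to cost something, since in the forecaster's view the old bond to hydrogen would have to stretch before the new one gives anything back. From this the forecaster inferred a barrier of middling height. On geometry, the forecaster argued that the addition should run in front of the hydrogen shift, so the new bond at N6 should be close to its final length at the saddle point. The bond from C7 to H7 should be clearly stretched there. The forecaster thought that the step would release energy, but it reasoned that the hydrogen shift would keep the saddle point from lying near the reactants, so it guessed a central transition state.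

Then the calculation, geometry to start with. The optimised saddle point has a single imaginary frequency of 297i cm-1. The bond from nitrogen to the carbonyl carbon comes out as N6-C7 at 1.68 Å at the transition state, on its way to N6-C7 at 1.37 Å at the product end of the path. On this distance, the blind forecast of 1.60 Å for N6-C7 at the transition state was 0.08 Å too short, which counts as a hit. The bond that has to go starts as C7-H7 at 1.12 Å at the reactant end of the path and stands as C7-H7 at 1.20 Å at the transition state. The forecast of 1.30 Å for C7-H7 was 0.10 Å too long, which counts as a hit. The hydrogen's new contact is C9-H7 at 1.87 Å.

How is the motion at the saddle point shared out? In the calculation, of the stretching of the three forming and breaking bonds in the imaginary mode, C9-H7 makes up 66%, and of the stretching of the three forming and breaking bonds in the imaginary mode, N6-C7 makes up 27%.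

Next question: how far has each bond come? A note on definitions: the charges are IAO charges and the bond orders are of Wiberg's kind, in the IAO basis, at B3LYP-D3(BJ)/def2-SVP. For the nitrogen-carbon bond, N6-C7 has covered 48% of the way to its product bond order at the transition state. For the two bonds to hydrogen, C7-H7 has covered 20% of the way to its product bond order, and C9-H7 has covered 18% of the way to its product bond order. Over all of them, the three forming and breaking bonds have made 29% of their change in bond order on average. Charge moves between the molecules as well: partner A has given up 0.28 e of charge at the transition state. Where the saddle point sits on the path: the blind forecast that the transition state would be central does not hold: the transition state is early.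

Last, the energies. The convention for these notes: what follows is electronic energy at ωB97M-V/def2-TZVP on geometries from B3LYP-D3(BJ)/def2-SVP in the gas phase wherever nothing else is named, with each barrier counted from the complex of the two partners. The two ends of the path are separated by a reaction energy in electronic energy between the minima at the two ends of the path at ωB97M-V/def2-TZVP//B3LYP-D3(BJ)/def2-SVP in the gas phase that comes to -55.0 kcal/mol. For the climb, another functional on the same geometries yields a barrier in electronic energy above the complex of the two partners at M06-2X/def2-TZVP//B3LYP-D3(BJ)/def2-SVP in the gas phase that comes to 16.0 kcal/mol. The number I keep for this step is a barrier in electronic energy above the complex of the two partners at ωB97M-V/def2-TZVP//B3LYP-D3(BJ)/def2-SVP in the gas phase that comes to 16.8 kcal/mol. As to the height, the blind forecast of 21.0 kcal/mol for the barrier in electronic energy above the complex of the two partners at ωB97M-V/def2-TZVP//B3LYP-D3(BJ)/def2-SVP in the gas phase was 4.2 kcal/mol too high.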